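`Cc1ccc(/[CH:4]=[CH:5]\[CH2:6][O:3][CH:1]=[CH2:7])cc1`

On C4 of the ether `Cc1ccc(/[CH:4]=[CH:5]\[CH2:6][O:3][CH:1]=[CH2:7])cc1` sits an aryl ring that carries a methyl group para to the point of attachment, and C4 holds one hydrogen besides. C4 is doubly bonded to C5, which also holds one hydrogen, and the double bond is drawn with the aryl ring and the methylene carbon C6 on the same side. C6 bears two hydrogens and is joined to the ether oxygen O3. On the far side of O3 stands C1, a carbon with one hydrogen, and C1 is doubly bonded to C7, an unsubstituted methylene end. The atoms C7, C1, O3, C6, C5 and C4 thus make an open chain, and the aryl ring is the one group on it apart from hydrogen. In this step C7-C4 forms between the two ends of the chain, and O3-C6 breaks at its centre. In the same step C1-O3 rises to a double bond, C6-C5 rises to a double bond, C7-C1 drops to a single bond and C5-C4 drops to a single bond. At the transition state the reacting atoms form a ring of six atoms, a chair. The product `Cc1ccc([C@H:4]([CH2:7][CH:1]=[O:3])[CH:5]=[CH2:6])cc1` is an aldehyde: O3 is now the carbonyl oxygen on C1, C1 keeps its hydrogen, and C7, still a methylene carbon, links C1 to C4. The aryl ring stays on C4, with its methyl group still para. C4 is now a stereocentre with four different groups: its hydrogen, the aryl ring, the methylene carbon C7 and C5. C5 and C6 make up a terminal vinyl group on C4, with C6 as the methylene end. The product holds no ether oxygen. A card of this reaction's class is counted over 51 reactions that we have computed ourselves, each with a path that joins its two ends; each is, as drawn, a Claisen-type [3,3]-sigmatropic rearrangement of an allyl vinyl or allyl aryl ether, sulfide or amine; all of them are computed here along the path that passes through a chair-shaped saddle point, start from a 6-substituted allyl vinyl ether, and vary in the (Z) group on the end carbon of the allyl part. The level is ωB97M-V/def2-TZVP//B3LYP-D3(BJ)/def2-SVP in the gas phase, the energies are electronic, and a barrier counts from the minimum at the reactant end of the path. Eight of ten barriers of the card lie between 31.1 kcal/mol and 34.0 kcal/mol; the median is 32.1 kcal/mol. How far such an estimate carries, the members show: left out in turn and given the median of the others, they are missed by 1.0 kcal/mol on the mean; for 96% of them the estimate lies within two kcal/mol. For this reaction the estimate, the median of the other members, is 32.1 kcal/mol. Computed for this reaction itself, the barrier is 34.0 kcal/mol. Against the card's middle eight tenths this barrier lies at the span's upper edge. The estimate is 1.9 kcal/mol too low; this miss is larger than the card's mean error, 1.0 kcal/mol. At the saddle point, C7-C4 measures 2.35 Å to 2.44 Å in eight of ten of the card's reactions, 2.40 Å by the card's estimate and 2.42 Å in the calculation; O3-C6 measures 1.90 Å to 2.01 Å in eight of ten of the card's reactions, 1.96 Å by the card's estimate and 1.99 Å in the calculation. By how far its bonds have changed, this is a central transition state.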